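`c1coc(/[CH:2]=[CH:1]\[O:3][CH2:6][C:9]#[CH:8])c1`

Notes to self, starting from the drawing. The furan ring sits on C2, and C2 is double-bonded to C1. C1 carries one hydrogen and O3. O3 goes on to the methylene carbon C6, and C6 holds the alkyne, with C9 as its inner carbon and C8 as its terminal carbon with a hydrogen. The reaction as drawn is `c1coc(/[CH:2]=[CH:1]\[O:3][CH2:6][C:9]#[CH:8])c1>>c1coc([C@H:2]([CH:8]=[C:9]=[CH2:6])[CH:1]=[O:3])c1`. As drawn, from left to right, this step is a propargyl Claisen-type [3,3]-sigmatropic rearrangement to an allene. On the right-hand side C2 holds the furan ring, C1 and C8, so C2-C8 forms and O3-C6 breaks. C1-O3 rises to a double bond, which makes C1 an aldehyde carbon, and C2-C1 drops to a single bond. C6-C9 rises to a double bond and C9-C8 drops to a double bond, which leaves the chain C8, C9, C6 as the allene. At the transition state the reacting atoms C2, C1, O3, C6, C9 and C8 form a ring of six.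

The forecaster reasoned that the alkyne must bend toward the allene geometry and that this would make the barrier harder to pass than in the allyl variants. It thought the furan would temper that barrier a little by stabilizing C2 through its pi system. The forecaster reasoned that O3-C6 should run ahead of C2-C8 because the furan-conjugated enol ether would weaken the breaking bond. It argued that the transition state should be central because the driving force of turning an enol ether into a carbonyl would be only moderate. The forecaster expected a single concerted stage with no intermediate.

Now the calculation. What follows is electronic energy at B3LYP-D3(BJ)/def2-SVP in the gas phase wherever nothing else is named, with each barrier counted from the minimum at the reactant end of the path. The charges are IAO charges and the bond orders are of Wiberg's kind, in the IAO basis. The bonds to watch are C2-C8 and O3-C6. In the calculation, at 27% of the stretch of the path in which the bonds change the electronic energy at B3LYP-D3(BJ)/def2-SVP in the gas phase is 26.0 kcal/mol above the minimum at the reactant end of the path, with C2-C8 at 2.52 Å (bond order 0.14), O3-C6 at 1.82 Å (0.56).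

Where does the transition state lie on this stretch? The transition state comes at 38% of the stretch of the path in which the bonds change. Judged by the bond orders, the blind forecast that the transition state would be central holds: the two forming and breaking bonds have made 40% of their change in bond order at the transition state, on average: by that measure (under 40% early, over 60% late) it is central; where it lies on the way, in per cent of the stretch, is another measure.

How high is that saddle point? The calculation gives a barrier in electronic energy above the minimum at the reactant end of the path at ωB97M-V/def2-TZVP//B3LYP-D3(BJ)/def2-SVP in the gas phase that comes to 33.7 kcal/mol. The path's own profile has a barrier in electronic energy above the minimum at the reactant end of the path at B3LYP-D3(BJ)/def2-SVP in the gas phase that comes to 27.3 kcal/mol. The blind forecast of 28.0 kcal/mol for the barrier in electronic energy above the minimum at the reactant end of the path at B3LYP-D3(BJ)/def2-SVP in the gas phase was 0.7 kcal/mol too high, which counts as a hit.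

Do C2-C8 and O3-C6 change together or one after the other? The blind forecast that O3-C6 would change before C2-C8 along the path holds: along the path O3-C6 changes before C2-C8. O3-C6 is half changed at 33% of the stretch of the path in which the bonds change, and C2-C8 is half changed at 60% of that stretch. The blind forecast that the path would run in one stage holds: along the path the bonds change in one stage.

Back to the same two bonds, C2-C8 and O3-C6, on the far side of the saddle point: here at 73% of the stretch of the path in which the bonds change the electronic energy at B3LYP-D3(BJ)/def2-SVP in the gas phase is 14.4 kcal/mol above the minimum at the reactant end of the path, with C2-C8 at 1.96 Å (bond order 0.65), O3-C6 at 2.31 Å (0.09). The point at 73% of that stretch is not the path's end: its energy stands 31.2 kcal/mol above the minimum at the product end of the path. The step has a -16.8 kcal/mol reaction energy in electronic energy between the minima at the two ends of the path at B3LYP-D3(BJ)/def2-SVP in the gas phase.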